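`[CH:3]#[N+:6][S-:8].Cc1cccc([C:5](C)=[O:2])c1`

One hydrogen sits on C3, and a methyl group and a substituted benzene ring sit on C5, as drawn in `[CH:3]#[N+:6][S-:8].Cc1cccc([C:5](C)=[O:2])c1>>Cc1cccc([C@:5]2(C)[S:8][N:6]=[CH:3][O:2]2)c1`. The step drawn here, read from left to right, is a 1,3-dipolar cycloaddition of a nitrile sulfide to a carbonyl group.

Take the three-atom partner first. C3 is triple-bonded to N6, and N6 is singly bonded to S8. N6 carries a formal positive charge and S8 a formal negative one. The hydrogen on C3 is the sole substituent here, so this partner has no heavy atoms beyond those three.

The other partner is a ketone. C5 is double-bonded to O2, and O2 has no other neighbour. The benzene ring on C5 carries a methyl group of its own in the meta position: one ring carbon lies between the ring carbon joined to C5 and the ring carbon bearing that methyl group.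

Two bonds form: C3-O2 and S8-C5. The carbon end of the three-atom partner goes to the oxygen of the carbonyl group, and the sulfur end goes to its carbon. C3-N6 drops to a double bond. O2-C5 drops to a single bond. No bond breaks as drawn, N6 stays attached to S8, and the benzene ring and both methyl groups stay untouched.

New in the product is a five-membered ring of C5, S8, N6, C3 and O2, with both formal charges gone. C3 now bears its hydrogen, O2 and the double bond to N6. C5 now bears four different substituents, and the drawing gives it a defined configuration.

Gas phase, electronic energies, barriers from the separated molecules; the geometries come from B3LYP-D3(BJ)/def2-SVP. Between M06-2X/def2-TZVP and ωB97M-V/def2-TZVP this step's barrier moves by -1.6 kcal/mol: from 11.0 kcal/mol to 9.4 kcal/mol. Its class, 35 steps computed alike, has a median of -1.9 kcal/mol for that change, with eight of ten from -2.6 kcal/mol to -1.4 kcal/mol: this step lies inside that span. A next step of this class computed alike: its barrier at M06-2X/def2-TZVP plus the class's median, give or take 0.7 kcal/mol, is what to expect at ωB97M-V/def2-TZVP: it held in eight of ten or more of these steps. For this step too the sum came within the allowance: 9.1 kcal/mol, 0.3 kcal/mol from its barrier at ωB97M-V/def2-TZVP; with nothing added the two barriers lie 1.6 kcal/mol apart; this step is one of the 35 steps counted.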